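`C/[N:4]=[C:9](\C(F)(F)F)[O:8][c:2]1ccc([N+](=O)[O-])cc1>>C[N:4]([C:9](C(F)(F)F)=[O:8])[c:2]1ccc([N+](=O)[O-])cc1`

`C/[N:4]=[C:9](\C(F)(F)F)[O:8][c:2]1ccc(F)cc1>>C[N:4]([C:9](C(F)(F)F)=[O:8])[c:2]1ccc(F)cc1`

One class holds both reactions shown: taken from left to right as drawn, either one is a Chapman rearrangement.

Both reactions share one frame. In the nitro member and the fluoro member alike, C9 carries a trifluoromethyl group, N4 carries a methyl group, and C2 is a carbon of a benzene ring. On the left-hand side of each stands an aryl imidate: C9 is double-bonded to N4 and single-bonded to O8, and O8 ties C9 to the ring at C2. On the right-hand side of each stands an amide: the ring is attached at C2 to N4, and O8 is a carbonyl oxygen on C9 with no other partner. The right-hand side has a bond that the left-hand side lacks: C2-N4 forms. C2-O8 breaks. Around C9, O8-C9 rises to a double bond and C9-N4 drops to a single bond.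

One group differs from one member to the other: a nitro group in the nitro member, a fluorine atom in the fluoro member. On both sides of each reaction that group stands on the ring carbon opposite C2. It stands on none of the atoms whose bonds change and on no atom next to one, so it sits further off.

Both reaction energies are defined alike: the difference between the reactant and the product, each at its lowest located minimum, with the left-hand side subtracted; in the solvent model no structure is relaxed again: reactants and products stand as optimised in the gas phase; which member has the lower, that is the more negative, reaction energy is said only for differences above 1.0 kcal/mol; the reaction energies compared are electronic ones, from the single level B3LYP-D3(BJ)/def2-SVP.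

In the gas phase, -19.8 kcal/mol is computed as the reaction energy of the nitro member, -21.9 kcal/mol as that of the fluoro member: a difference of 2.1 kcal/mol, and the fluoro member lies lower.

In a conductor-like polarizable continuum model of acetonitrile the nitro member shows a reaction energy of -23.0 kcal/mol, the fluoro member one of -25.0 kcal/mol: a difference of 2.0 kcal/mol, and the fluoro member lies lower.

Run the fluoro member's reaction forwards and the nitro member's backwards, on paper: the energy of that exchange is the fluoro member's reaction energy less the nitro member's.

Between the gas phase and the conductor-like model of acetonitrile the shifts in reaction energy are -3.2 kcal/mol for the nitro member, -3.1 kcal/mol for the fluoro member; with its sign, the difference is -2.1 kcal/mol before and -2.0 kcal/mol after the change, 0.1 kcal/mol apart.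

In this class, where 178 pairs of 132 reactions are counted, a pair's difference changes by a median of 0.3 kcal/mol, against 1.3 kcal/mol for a reaction energy alone, both as sizes; in eight pairs out of ten the change is 0.9 kcal/mol or less; for the 67 pairs that can be ranked in the gas phase, the ranking in the conductor-like model of acetonitrile is the same in 47, reversed in 1 and too close to call in 19; this pair was itself counted.

In the case of one more pair from this class, take the difference as it stands in the gas phase and use that value in the conductor-like model of acetonitrile: eight pairs out of ten stay within 0.9 kcal/mol; the lower member stays the lower in 47 of 67 pairs that can be ranked; single reaction energies are shifted at least twice as much, 1.3 kcal/mol against 0.3 kcal/mol in the median; the accuracy of the continuum model is not what these counts test.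

This pair: a change of 0.1 kcal/mol in the difference, within the 0.9 kcal/mol that covers eight pairs in ten; in the gas phase as in the conductor-like model of acetonitrile, the lower reaction energy belongs to the fluoro member.

How often such an estimate holds was counted on some computed cases of the class; for further cases it may hold less often.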